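The bond to make in `C[C:6]#[N+:4][N-:7]/[CH:1]=[N:9]/c1ccccc1Cl>>C[c:6]1[n:4][n:7][cH:1][n:9]1-c1ccccc1Cl` is C6-N9, and no connection between atoms has to break. Walk along the reactant from its methyl end. C6 carries the methyl group and is drawn with a triple bond to N4, which has the formal plus charge. N4 is joined to N7, which has the formal minus charge. N7 is joined to C1, the carbon with one hydrogen, and C1 is double-bonded to N9, which carries the chlorophenyl group. C6 and N9 are the two ends of that chain, so joining them closes a ring. The drawing then has to be rewritten around it. C1-N9 drops to a single bond. N7-C1 rises to a double bond. C6-N4, drawn triple in the reactant, becomes a ring bond of the product. The product is drawn with a five-membered ring and no formal charges.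

As drawn, from left to right, this step is a ring closure of an N-imidoyl nitrile imine to a 4H-1,2,4-triazole.

When someone quotes me the barrier for a step like this, I have questions. Which energy is it, and counted from where? Which method stands behind it? What happens to the value when the method changes and the structures stay the same? And where does the step end up in energy?

For the numbers below, unless something else is named, an energy here is an electronic energy at ωB97M-V/def2-TZVP on geometries from B3LYP-D3(BJ)/def2-SVP in the gas phase and a barrier is counted from the reactant at its lowest located minimum. On that basis, the calculation finds a barrier that comes to 3.2 kcal/mol in electronic energy above the reactant at its lowest located minimum at ωB97M-V/def2-TZVP//B3LYP-D3(BJ)/def2-SVP in the gas phase.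

Now I hold the structures still and change only the method. Keeping the structures of the saddle point and of the minima on both sides as B3LYP-D3(BJ)/def2-SVP gave them, the barrier in electronic energy above the reactant at its lowest located minimum in the gas phase is 3.6 kcal/mol at B3LYP-D3(BJ)/def2-SVP, 4.2 kcal/mol at B3LYP-D3(BJ)/def2-TZVP, 4.8 kcal/mol at M06-2X/6-311+G(d,p), 4.0 kcal/mol at ωB97X-D/6-311+G(d,p) and 3.2 kcal/mol at ωB97M-V/def2-TZVP. The natural reference for each value is the method that produced the geometries. On the first comparison, set against B3LYP-D3(BJ)/def2-SVP, B3LYP-D3(BJ)/def2-TZVP//B3LYP-D3(BJ)/def2-SVP moves the barrier, counted from the reactant at its lowest located minimum, by 0.6 kcal/mol: the two values count as about the same; both barriers are in electronic energy in the gas phase. Next, set against B3LYP-D3(BJ)/def2-SVP, ωB97X-D/6-311+G(d,p)//B3LYP-D3(BJ)/def2-SVP moves the barrier, counted from the reactant at its lowest located minimum, by 0.4 kcal/mol: the two values count as about the same; both barriers are in electronic energy in the gas phase. The third comparison runs the same way: set against B3LYP-D3(BJ)/def2-SVP, M06-2X/6-311+G(d,p)//B3LYP-D3(BJ)/def2-SVP raises the barrier, counted from the reactant at its lowest located minimum, by 1.2 kcal/mol; both barriers are in electronic energy in the gas phase.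

That leaves the far end of the path. The step has a reaction energy of -48.9 kcal/mol in electronic energy between the minima at the two ends of the path at B3LYP-D3(BJ)/def2-SVP in the gas phase. The step also has a reaction energy of -56.0 kcal/mol in electronic energy between the minima at the two ends of the path at ωB97M-V/def2-TZVP//B3LYP-D3(BJ)/def2-SVP in the gas phase.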